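I begin with what the forecaster had. It could see the structures, the bonds that change, the level and the medium. It could see no number from the calculation. So I look at the same drawing: `C(Sc1nc2n(n1)c(N([C:7](=[O:9])[O:4][C:5]([CH3:1])(C)C)c1cc(C)[nH]n1)cc(n2)C)c1[nH]c2c(n1)cccc2>>c12c([nH]c(CSc3nc4nc(cc(n4n3)N(c3n[nH]c(c3)C)[C:7]([OH:9])=[O:4])C)n1)cccc2.C[C:5](C)=[CH2:1]`

The drawing shows a loss of isobutene from a tert-butyl carbamate.

I read the drawn bonds one at a time. O4 links C7 to C5, the central carbon of the tert-butyl group. C1 is a methyl carbon on C5, and H1 is bonded to C1. C7 also carries the carbonyl oxygen O9 and a nitrogen with two heteroaryl rings. On the product side, O4-C5 breaks and C1-H1 breaks. O9-H1 forms. C7-O9 falls to a single bond, C7-O4 becomes double, and C5-C1 becomes a double bond. That much is settled by the drawing.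

Now the forecast. The forecaster reasoned that O4-C5 would stretch well ahead of the hydrogen transfer. It pictured a transition state like a tertiary carbocation paired with a carbamate anion. It thought the three alkyl groups at C5 would stabilise that positive charge. The forecaster judged that the two electron-poor rings would draw the nitrogen lone pair away from the carbonyl. That should make the carbamate a better leaving group, and O9 should be somewhat less basic. The forecaster concluded that the net effect would put the barrier a little below that of a simple alkyl ester. It argued that the gas phase would offer nothing to stabilise the charge separation. It expected O4-C5 to be greatly elongated at the saddle point. It expected C1-H1 to be only moderately stretched there.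

Now I turn to the calculation. The energies and structures come from a neural network potential named OrbMol v2. The potential approximates ωB97M-V/def2-TZVPD. The electronic energies were corrected by a small network trained on similar steps at the potential's target DFT level. Barriers count from the minimum on the reactant side, as gas-phase electronic energy.

How high is the step? The calculation arrives at a 40.5 kcal/mol barrier. The blind guess of 38.0 kcal/mol for the barrier lies 2.5 kcal/mol under the calculated value. Next comes an energy change of 11.2 kcal/mol, from one end of the path to the other, with the products together as one complex. The path started from a single initial conformer.

On to the bonds. GFN2-xTB provided the Wiberg bond orders. I look around C7 now. The transition state shows a C7-O9 bond order of 1.39 in the transition state and a C7-O4 bond order of 1.46. The alkene carbons C5 and C1 show a C5-C1 bond order of 1.36.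

The new bond is my next question. The product has O9-H1 measuring 0.98 Å at the path's end. The transition state has O9-H1 measuring 1.43 Å at the saddle point and an O9-H1 bond order of 0.26.

I take O4-C5 now. The reactant has an O4-C5 separation of 1.47 Å at the path's start. The saddle point shows an O4-C5 bond order of 0.17 in the transition state and an O4-C5 distance of 2.24 Å at the transition state. The guess of 2.40 Å for O4-C5 is 0.16 Å longer than the calculated value.

One bond remains, C1-H1. The reactant has a C1-H1 distance of 1.09 Å at the reactant end of the path. The saddle point shows a C1-H1 bond order of 0.55 at the saddle point and a C1-H1 distance of 1.24 Å at the saddle. The guess of 1.30 Å for C1-H1 is 0.06 Å longer than the calculated value. Zero-point energy is left out of the electronic energies, and a hydrogen moves in this step.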